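Look at what sits on the reacting atoms in `C[C:3]#[N+:1][O-:5].CC[C:4]#[C:6]C>>CC[c:4]1[c:3](C)[n:1][o:5][c:6]1C`. C3 carries a methyl group and is bonded to N1, which holds a formal positive charge, and O5, also bonded to N1, holds a formal negative charge. In the other partner, C4 carries an ethyl group and C6 a methyl group, and these two carbons share a triple bond. Two bonds form, C3-C4 and O5-C6, and the product is a ring of five atoms.

The step drawn here, read from left to right, is a 1,3-dipolar cycloaddition of a nitrile oxide to an alkyne.

How high is the saddle point between these two ends? And when you hear "the barrier" of this step, which number is meant, given that one saddle point can carry several?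

Let us fix our starting convention: what follows is electronic energy at ωB97M-V/def2-TZVP on geometries from B3LYP-D3(BJ)/def2-SVP in the gas phase, with each barrier counted from the separated molecules, wherever nothing else is named. On that footing, the step faces a barrier that comes to 17.1 kcal/mol above the separated molecules, in electronic energy at ωB97M-V/def2-TZVP//B3LYP-D3(BJ)/def2-SVP in the gas phase.

Now walk along the ladder of energies with me. The next rung is zero-point energy. There you meet a barrier that comes to 18.0 kcal/mol above the separated molecules, in electronic energy with zero-point energy at ωB97M-V/def2-TZVP//B3LYP-D3(BJ)/def2-SVP in the gas phase. What comes after that? The same saddle point now carries a barrier that comes to 17.3 kcal/mol above the separated molecules, in enthalpy at ωB97M-V/def2-TZVP//B3LYP-D3(BJ)/def2-SVP in the gas phase.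

Then comes free energy, and you should look closely at this rung. Here the calculation arrives at a barrier that comes to 30.2 kcal/mol above the separated molecules, in free energy (harmonic, 1 atm) at ωB97M-V/def2-TZVP//B3LYP-D3(BJ)/def2-SVP in the gas phase. And the low modes, what happens once they get their own treatment? The step then shows a barrier that comes to 30.1 kcal/mol above the separated molecules, in free energy (low modes after Grimme, 1 atm) at ωB97M-V/def2-TZVP//B3LYP-D3(BJ)/def2-SVP in the gas phase.

One choice remains for you to make, the standard state. A standard state is the agreed concentration of a dissolved species to which its free energy refers. What do you get when you change it? With the plain harmonic treatment, you find a barrier that comes to 28.3 kcal/mol above the separated molecules, in free energy (harmonic, 1 M) at ωB97M-V/def2-TZVP//B3LYP-D3(BJ)/def2-SVP in the gas phase. With the low modes treated as before, you arrive at a barrier that comes to 28.2 kcal/mol above the separated molecules, in free energy (low modes after Grimme, 1 M) at ωB97M-V/def2-TZVP//B3LYP-D3(BJ)/def2-SVP in the gas phase.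

So where does the step lead?

The step has a reaction energy of -77.0 kcal/mol between the minima at the two ends of the path, in electronic energy at ωB97M-V/def2-TZVP//B3LYP-D3(BJ)/def2-SVP in the gas phase. The same path has a reaction energy of -71.9 kcal/mol between the minima at the two ends of the path, in electronic energy at B3LYP-D3(BJ)/def2-SVP in the gas phase.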